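Look at what stands on the reacting atoms in `C[C:4]#[N+:8][CH2-:9].CO/[CH:5]=[CH:3]/[N+](=O)[O-]>>CO[C@H:5]1[C:4](C)=[N:8][CH2:9][C@@H:3]1[N+](=O)[O-]`: a methyl group on C4, a methoxy group on C5, a nitro group on C3, and two hydrogens on C9. What about N8? It bears no group at all, just its two neighbours C4 and C9, and as drawn it carries a formal plus charge, while C9 carries a formal minus charge. You have one partner that is a chain of three atoms, C4, N8 and C9, with a triple bond from C4 to N8 and a single bond from N8 to C9. And the other partner? It offers two carbons, C5 and C3, joined by a double bond, each with one hydrogen and one group.

Which ends meet which? Read the product and you see the pairing: C4 is now bonded to C5, and C9 is now bonded to C3. Walk round it, from C5 to C4, to N8, to C9, to C3 and back to C5, and you count a ring of five atoms. In the same step two bonds form, C4-C5 and C9-C3, and C5-C3 drops to a single bond.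

What happens to the rest? The link between C4 and N8, a triple bond in the partner, stands as a double bond in the product, and the formal charges on N8 and C9 are gone. The methyl group stays on C4, right beside C5 with its methoxy group, and the nitro group stays on C3, next to C5 on the other side. C9 ends up as the ring's methylene, between N8 and C3. C5 and C3 each keep their one hydrogen, and each is now a stereocentre, drawn with a defined configuration. Nothing leaves: every atom of both partners is in the product. How high is the barrier on the way to this ring?

Energies are electronic, at B3LYP-D3(BJ)/def2-SVP; the barrier is counted from the complex of the two partners; each number in a solvent rests on single points at the gas-phase geometries and is set against the gas phase; 0.5 kcal/mol or less counts as about the same. The calculation finds a barrier of 5.8 kcal/mol in the gas phase. For acetonitrile, the conductor-like model lowers the barrier by 3.4 kcal/mol; SMD lowers it by 2.4 kcal/mol. For toluene, the conductor-like model lowers the barrier by 1.8 kcal/mol; SMD lowers it by 1.1 kcal/mol. Of the two solvents in the conductor-like model, acetonitrile gives the lower barrier, by 1.6 kcal/mol. Charges are IAO charges. The labelled atoms are C4, which bears the methyl group, N8, the methylene end C9, C5, which bears the methoxy group, and C3, which bears the nitro group; C4-C5 and C9-C3 form as new bonds and C5-C3 drops to a single bond. At the transition state the labelled atoms bear about as much charge, signs aside, as at the reactant end of the path. In every 100 steps computed alike whose labelled atoms bear about as much charge, signs aside, at the transition state, acetonitrile in the conductor-like model lowers the barrier in 51, raises it in 16 and leaves it about the same in 33: this step belongs to the 51 with the lower barrier; in SMD acetonitrile lowers this step's barrier.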